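The problem as it is set. Take `N=[C:3]=[CH:2][CH3:4]>>[H]/N=[CH:3]/[CH:2]=[CH2:4]`. How high is the barrier, and which of the two bonds to the migrating hydrogen, C4-H4 or C3-H4, is further along at the transition state? On the convention: energies are given in electronic energy at B3LYP-D3/TZVP in the gas phase, unless something else is named, and a barrier is counted from the reactant as the data set optimised it on its own. The RGD1 data set gives the energies, at B3LYP-D3/TZVP; ours, on the set's geometries, are the bond orders and charges, at B3LYP-D3(BJ)/def2-SVP; the set assigned the saddle point to this reaction with a trained classifier, and it reports no path followed from it at a DFT level.

I read the structures. The reactant `[CH3:4][CH:2]=[C:3]=N` has a methyl carbon, C4, bonded to C2. C2 is doubly bonded to C3, and C3 is doubly bonded to nitrogen. In the product `[H]/N=[CH:3]/[CH:2]=[CH2:4]`, the former H4 sits on C3. I commit to the bond list. C4-H4 breaks. C3-H4 forms. C4-C2 rises to a double bond. C2-C3 drops to a single bond. The double bond from C3 to nitrogen is drawn the same on both sides. It is one molecule on each side, so this is a hydrogen shift inside one skeleton.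

What kind of transition state? H4 bridges C4 and C3, and C2 links those two carbons. I count the ring: C4, C2, C3, H4. Four atoms.

Now the height. The forecaster reasoned that a hydrogen bridging three carbons in so small a ring would have poor orbital overlap. It reasoned that the single spherical orbital of the hydrogen could not serve two terminal carbons of opposite phase. The forecaster expected the product to gain from conjugation of its two double bonds, and it expected that gain to pull the barrier down somewhat. The forecaster thought that the nitrogen on C3 would assist a hydrogen with some hydride character. For this case the calculation gives a barrier in electronic energy at B3LYP-D3/TZVP in the gas phase (above the reactant as the data set optimised it on its own) that comes to 73.8 kcal/mol. On the barrier: the blind forecast of 68.0 kcal/mol for the barrier in electronic energy at B3LYP-D3/TZVP in the gas phase (above the reactant as the data set optimised it on its own) was 5.8 kcal/mol too low.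

I want the two sides as well. The calculation gives a -4.5 kcal/mol reaction energy in electronic energy at B3LYP-D3/TZVP in the gas phase (between the molecules of the two sides, each as the data set optimised it on its own). For the back reaction it gives a reverse barrier in electronic energy at B3LYP-D3/TZVP in the gas phase (above the product as the data set optimised it on its own) that comes to 78.3 kcal/mol.

Next, the geometry around H4. The forecaster pictured the hydrogen roughly between the two carbons, and it expected both bonds to be stretched beyond a normal carbon-hydrogen bond. The forecaster reasoned that release of energy should make the transition state slightly early, so that the breaking bond would be a little shorter than the forming one. The saddle point of the calculation shows 1.42 Å for C3-H4 and 1.53 Å for C4-H4 at the transition state. On the forming bond: the forecast of 1.42 Å for C3-H4 was exactly right, which counts as a hit. On the breaking bond: the forecast of 1.36 Å for C4-H4 was 0.17 Å too short.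

Lengths alone do not say how far a bond has changed. I turn to bond orders, and I fix their meaning: the charges are IAO charges and the bond orders are of Wiberg's kind, in the IAO basis, at B3LYP-D3(BJ)/def2-SVP on the data set's geometries. The calculation finds a C3-H4 bond order of 0.46 at the transition state and a C4-H4 bond order of 0.44. On how far each has come: C3-H4 has made 50% of its change in bond order, and C4-H4 has made 54% of its change in bond order. The carbon skeleton shows a C4-C2 bond order of 1.35 and a C2-C3 bond order of 1.50.

Does H4 carry charge there? The calculation puts 0.07 e on H4, beside -0.26 e on C4 and 0.10 e on C3. H4 is slightly positive, so its charge does not bear out the forecaster's guess of some hydride character.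

One question is left, where the saddle point lies between the two sides. On that: the saddle point is central.

Answer: a barrier of 73.8 kcal/mol in electronic energy at B3LYP-D3/TZVP in the gas phase (above the reactant as the data set optimised it on its own); C4-H4 and C3-H4 equally far along at the transition state.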